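A: Here is the step: `[CH3:7][C:9](C)(C)[O:8][C:3](N1c2c(cc(c(c2[C@@H](C)CC1(C)C)Cl)-c1cccc2c1[nH]cc2)C)=[O:4]>>c12c(c(Cl)c(cc2C)-c2c3c(cc[nH]3)ccc2)[C@@H](C)CC(C)(C)N1[C:3](=[O:8])[OH:4].C[C:9](C)=[CH2:7]`.

B: As drawn, the step is a loss of isobutene from a tert-butyl carbamate. What was the forecaster's first thought?

A: The forecaster pictured O4 reaching back to take H7 from a methyl group of the tert-butyl unit. It reasoned that O8-C9 would stretch well ahead of the hydrogen transfer.

B: What would that make of the transition state?

A: The forecaster expected a polar structure with tertiary carbocation character at C9 and carboxylate-like charge on the carbamate unit. It argued that the three alkyl substituents at C9 should stabilise this charge and lower the barrier.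

B: And on the oxygen side?

A: The forecaster reasoned that the nitrogen lone pair should make O4 more basic. It judged that the aryl group on nitrogen would withdraw some of this donation.

B: Would the surroundings help the charges?

A: The forecaster argued that charge separation would receive no help in the gas phase.

B: What shape would the breaking bonds take?

A: The forecaster pictured an ion-pair-like transition state with a very elongated O8-C9. It expected H7 to sit in mid-transfer, because the basic oxygen should pull it from a methyl group acidified by the cationic centre.

B: Now the calculation. Where do its numbers come from?

A: The source of the coordinates and energies is the neural network potential OrbMol v2. The potential was built to copy ωB97M-V in def2-TZVPD. A small network taught on like steps at the potential's target DFT level adjusted the electronic energies and left the geometries unchanged. Numbers mean gas-phase electronic energy, measured from the minimum at the start of the path.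

B: What separates reactant and products, and how high is the climb?

A: This step carries a 12.8 kcal/mol reaction energy between the path's two minima, where the products remain together as one complex. The calculation returns a 42.9 kcal/mol barrier. The blind forecast of 39.0 kcal/mol for the barrier was 3.9 kcal/mol too low. The path was traced from one starting conformer.

B: Now the bonds. What changes between the drawn structures?

A: O4-H7 forms, while O8-C9 and C7-H7 break. C3-O4 falls to a single bond, C3-O8 becomes a double bond and C9-C7 becomes double. Bond orders are of Wiberg's kind, by GFN2-xTB.

B: How far have the three heavy-atom bonds come at the transition state?

A: The saddle point shows a bond order of 1.35 for C3-O4 in the transition structure, a bond order of 1.41 for C3-O8 and a bond order of 1.36 for C9-C7.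

B: And O4-H7?

A: The saddle point has a bond order of 0.30 for O4-H7. Its geometry shows O4-H7 measuring 1.37 Å at the transition state, beside O4-H7 at 0.98 Å at the product end.

B: What about O8-C9?

A: The transition state carries a bond order of 0.23 for O8-C9 in the transition state. The optimised structures show an O8-C9 length of 1.46 Å in the path's first minimum and an O8-C9 distance of 2.14 Å at the transition state. The forecast of 2.30 Å for O8-C9 was 0.16 Å too long.

B: That leaves C7-H7.

A: Here the saddle point has a bond order of 0.52 for C7-H7. The geometries give C7-H7 of length 1.09 Å at the reactant end and a C7-H7 distance of 1.27 Å in the transition structure. The forecast of 1.30 Å for C7-H7 was 0.03 Å too long. Zero-point energy is not part of the electronic energies, and a hydrogen moves in this step.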